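The (methoxycarbonyl)methyl member, then the 2-fluorophenyl member: `[CH3:1][OH:3].COC(=O)C[N:9]=[CH2:5]>>[CH2:1]=[O:3].COC(=O)C[NH:9][CH3:5]` and `[CH3:1][OH:3].Fc1ccccc1[N:9]=[CH2:5]>>[CH2:1]=[O:3].Fc1ccccc1[NH:9][CH3:5]`.

The two reactions shown share their class: either one, taken from left to right as drawn, is an uncatalysed transfer of two hydrogens from an alcohol to an imine.

One swap separates the two structures: the group on N9, a (methoxycarbonyl)methyl group in the (methoxycarbonyl)methyl member and a 2-fluorophenyl ring in the 2-fluorophenyl member. Left-hand side, both reactions: methanol, with C1 as its carbon and O3 as its oxygen, plus the imine, with C5 as the methylene end on N9. Right-hand side, both reactions: formaldehyde plus a secondary amine, where N9 holds the group, a hydrogen and the methyl carbon C5. Bond bookkeeping, once for both. New on the right: H1-C5 and H3-N9. Gone from the left: H1-C1 and O3-H3. C1-O3 rises to a double bond, and C5-N9 drops to a single bond. Now the position of the group: on each side it is bonded directly to N9, an atom whose bonds change. In the (methoxycarbonyl)methyl member the attached atom is a methylene carbon, and the ester group stands on that carbon. In the 2-fluorophenyl member the attached atom is a ring carbon, and the fluorine stands on the neighbouring ring carbon.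

Neither the kind of energy nor the level changes: each number is an electronic reaction energy at B3LYP-D3(BJ)/def2-SVP; both reaction energies are defined alike: the difference between the separate, relaxed molecules of the two sides, with the left-hand side subtracted; the four numbers rest on the structures optimised in the gas phase; a difference of 1.0 kcal/mol or less is too close to call; above that, the lower reaction energy is the more negative or less positive one.

The (methoxycarbonyl)methyl member's reaction energy in the gas phase amounts to -8.3 kcal/mol, the 2-fluorophenyl member's to -10.9 kcal/mol; the two differ by 2.6 kcal/mol, with the 2-fluorophenyl member the lower.

In a conductor-like polarizable continuum model of toluene the reaction energy of the (methoxycarbonyl)methyl member is -7.4 kcal/mol and that of the 2-fluorophenyl member -10.6 kcal/mol; the 2-fluorophenyl member's reaction energy is the lower of the two, by 3.2 kcal/mol.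

On paper, the 2-fluorophenyl member's reaction forwards and the (methoxycarbonyl)methyl member's backwards add up to an exchange, whose energy is the 2-fluorophenyl member's reaction energy less the (methoxycarbonyl)methyl member's.

From the gas phase to the conductor-like model of toluene, +0.9 kcal/mol is the shift of the (methoxycarbonyl)methyl member's reaction energy and +0.3 kcal/mol that of the 2-fluorophenyl member's; the difference reads -2.6 kcal/mol in the gas phase and -3.2 kcal/mol in the conductor-like model of toluene and so changes by 0.6 kcal/mol.

For this class the count runs over 133 pairs, which draw on 123 reactions: signs aside, the median is 0.3 kcal/mol for a reaction energy's shift and 0.3 kcal/mol for a difference's change, and 0.5 kcal/mol bounds the change in eight pairs out of ten; ranking is possible in the gas phase for 91 pairs: in the conductor-like model of toluene the ranking comes out the same in 91, opposite in none, too close to call in none; this pair is part of that count.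

Looking ahead to the next pair of this class, no correction is applied: the difference in the gas phase is taken over in the conductor-like model of toluene, and eight times out of ten that misses by 0.5 kcal/mol or less; the ranking is kept in 91 of 91 ranked pairs; in this class one reaction energy alone shifts no more than a difference changes: 0.3 kcal/mol against 0.3 kcal/mol in the median; what is measured is the change of medium, not the error of the continuum model.

This pair: a change of 0.6 kcal/mol in the difference, outside the 0.5 kcal/mol that covers eight pairs in ten; in the gas phase as in the conductor-like model of toluene, the lower reaction energy belongs to the 2-fluorophenyl member.

How often such an estimate holds was counted on some computed cases of the class; for further cases it may hold less often.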